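Six reacting atoms form the ring of the transition state in this reaction: `CO[C:2]1=[CH:5]C[CH:1]=[CH:9]1.FC(F)[CH:8]=[O:6]>>CO[C:2]1=[CH:9][C@@H:1]2C[C@H:5]1[O:6][C@H:8]2C(F)F`. Going round that ring, they are C1, C9, C2, C5, O6 and C8. As drawn, from left to right, this step is a hetero-Diels-Alder reaction of a diene with a heterodienophile.

The diene is a five-membered ring with a methoxy group on C2. The second molecule carries a difluoromethyl group on C8. Two bonds form: C1-C8 closes between two carbons, and C5-O6 closes between carbon and oxygen. In the same step, C9-C2 rises to a double bond. C1-C9 drops to a single bond, C2-C5 drops to a single bond, and C8-O6 drops to a single bond. The saddle point has the exo shape, with the difluoromethyl group as its reference group.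

How high is the barrier of this step? The level is ωB97M-V/def2-TZVP//B3LYP-D3(BJ)/def2-SVP in the gas phase, the energies are given in electronic energy and a barrier is counted from the separated molecules, unless something else is named. The step faces a barrier that comes to 17.6 kcal/mol above the separated molecules, in electronic energy at ωB97M-V/def2-TZVP//B3LYP-D3(BJ)/def2-SVP in the gas phase.

Are the separated molecules the one place to start the count? A second starting point gives the step a barrier that comes to 22.2 kcal/mol above the complex of the two partners, in electronic energy at ωB97M-V/def2-TZVP//B3LYP-D3(BJ)/def2-SVP in the gas phase.

How far apart do the two zeros lie at the level of the geometry? Counted from the complex of the two partners the barrier in electronic energy at B3LYP-D3(BJ)/def2-SVP in the gas phase is 6.9 kcal/mol higher than counted from the separated molecules. Keep basis-set superposition in mind: with a double-zeta basis, partners that sit close use each other's basis functions, so the complex and the saddle point both come out a few kcal/mol too low relative to the separated molecules.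

What becomes of the count from the separated molecules when the structures stay and the energies change? Level after level on the same structures (the saddle point and the minima on both sides, from B3LYP-D3(BJ)/def2-SVP), the barrier in electronic energy above the separated molecules in the gas phase reads 12.6 kcal/mol at B3LYP-D3(BJ)/def2-SVP, 16.5 kcal/mol at M06-2X/6-311+G(d,p), 17.4 kcal/mol at ωB97X-D/6-311+G(d,p), 15.7 kcal/mol at ωB97X-D/def2-SVP and 17.6 kcal/mol at ωB97M-V/def2-TZVP. Set against the geometry's own level, from B3LYP-D3(BJ)/def2-SVP to M06-2X/6-311+G(d,p)//B3LYP-D3(BJ)/def2-SVP the barrier, counted from the separated molecules, rises by 3.9 kcal/mol; both barriers are in electronic energy in the gas phase. In the second comparison, from B3LYP-D3(BJ)/def2-SVP to ωB97X-D/6-311+G(d,p)//B3LYP-D3(BJ)/def2-SVP the barrier, counted from the separated molecules, rises by 4.8 kcal/mol; both barriers are in electronic energy in the gas phase. In the third comparison, from B3LYP-D3(BJ)/def2-SVP to ωB97X-D/def2-SVP//B3LYP-D3(BJ)/def2-SVP the barrier, counted from the separated molecules, rises by 3.1 kcal/mol; both barriers are in electronic energy in the gas phase.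

What does a continuum around the molecules do to that count? Four continuum settings answer in turn. In the first, going from the gas phase to a conductor-like polarizable continuum model of acetonitrile at B3LYP-D3(BJ)/def2-SVP, in electronic energy, lowers the barrier, counted from the separated molecules, by 1.3 kcal/mol. In the second, going from the gas phase to the SMD (solvation model based on density) continuum model of acetonitrile at B3LYP-D3(BJ)/def2-SVP, in electronic energy, moves the barrier, counted from the separated molecules, by 0.7 kcal/mol: the two values count as about the same. In the third, going from the gas phase to a conductor-like polarizable continuum model of toluene at B3LYP-D3(BJ)/def2-SVP, in electronic energy, moves the barrier, counted from the separated molecules, by 0.7 kcal/mol: the two values count as about the same. In the fourth, going from the gas phase to the SMD (solvation model based on density) continuum model of toluene at B3LYP-D3(BJ)/def2-SVP, in electronic energy, moves the barrier, counted from the separated molecules, by 0.1 kcal/mol: the two values count as about the same.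

Where does the step lead? The step shows a reaction energy of -10.2 kcal/mol between the minima at the two ends of the path, in electronic energy at ωB97M-V/def2-TZVP//B3LYP-D3(BJ)/def2-SVP in the gas phase. It also shows a reaction energy of -6.8 kcal/mol between the minima at the two ends of the path, in electronic energy at B3LYP-D3(BJ)/def2-SVP in the gas phase.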